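`C[N-:6]/[NH+:4]=[C:2](/C)[CH:1](C)[CH3:3]`

The forecaster reasoned from two formal charges side by side, a negative one on N6 and a positive one on N4. The step as drawn is `C[N-:6]/[NH+:4]=[C:2](/C)[CH:1](C)[CH3:3]>>C[N:6]([NH:4]/[C:2](C)=[CH:1]/C)[CH3:3]`.

What do the structures themselves say? N6 carries a methyl group and is bonded to N4, which bears a hydrogen and is doubly bonded to C2. C2 carries a methyl group and C1, and C1 carries the methyl carbon C3, another methyl group and a hydrogen. On the product side C3 stands on N6: C3-N6 forms and C3-C1 breaks, while C2-C1 rises to a double bond and N4-C2 drops to a single bond. The product bears no formal charges.

How should a methyl group make this move? The forecaster pictured the lone pair on N6 as a nucleophile that would displace the methyl carbon from C1. It reasoned that the negative charge left at C1 should spread into the carbon-nitrogen double bond and turn that unit into an enamine.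

How high should the barrier be? The forecaster argued that a methyl group should migrate poorly. It reasoned that the carbon would have to hold two long partial bonds at once. The cyclic geometry was expected to force a strongly bent approach at the methyl. The forecaster judged that these costs should set the height of the barrier, and that the loss of charge and a conjugated product should supply a pull toward the product.

Where should the methyl group stand at the saddle point? The forecaster reasoned that it would be shared between its two partners, with C3-C1 and C3-N6 stretched to the same length. The forecaster concluded that stretching alike on both sides and a product lower in energy should make the transition state central.

What does the calculation find between the two ends? Along the path the bonds change in one stage, and the saddle point has a single imaginary frequency of 504i cm-1. C3-N6 makes up 36% of the stretching of the two forming and breaking bonds in the imaginary mode, and C3-C1 makes up 64% of the stretching of the two forming and breaking bonds in the imaginary mode.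

How high is the climb? For all the energies here, the level is ωB97M-V/def2-TZVP//B3LYP-D3(BJ)/def2-SVP in the gas phase and the energies are given in electronic energy, unless something else is named; a barrier is counted from the minimum at the reactant end of the path. The climb comes out as a barrier of 57.6 kcal/mol in electronic energy above the minimum at the reactant end of the path at ωB97M-V/def2-TZVP//B3LYP-D3(BJ)/def2-SVP in the gas phase. The blind forecast of 45.0 kcal/mol for the barrier in electronic energy above the minimum at the reactant end of the path at ωB97M-V/def2-TZVP//B3LYP-D3(BJ)/def2-SVP in the gas phase came out 12.6 kcal/mol too low.

What is the energy balance of the whole step? The calculation has a -11.4 kcal/mol reaction energy in electronic energy between the minima at the two ends of the path at ωB97M-V/def2-TZVP//B3LYP-D3(BJ)/def2-SVP in the gas phase.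

How long is the bond that breaks? The reactant end of the path holds C3-C1 at 1.54 Å at the reactant end of the path, and the optimised saddle point has C3-C1 at 2.33 Å at the transition state. The forecast of 2.15 Å for C3-C1 came out 0.18 Å too short.

And the bond that forms? The product end of the path holds C3-N6 at 1.45 Å at the product end of the path, and the transition state has C3-N6 at 2.22 Å at the transition state. The forecast of 2.15 Å for C3-N6 came out 0.07 Å too short, which counts as a hit.

Where do the charges stand? Charges are IAO charges and bond orders are Wiberg bond orders in the IAO basis, at B3LYP-D3(BJ)/def2-SVP. At N6 the path opens with -0.38 e on N6 at the reactant end of the path and reaches -0.25 e on N6 at the transition state. The methyl carbon has -0.38 e on C3 at the reactant end of the path and then -0.42 e on C3 at the transition state. Its old partner has -0.09 e on C1 at the reactant end of the path and then -0.15 e on C1 at the transition state.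

How far have the bonds come? The methyl carbon is held by C3-N6 with a bond order of 0.46 and C3-C1 with a bond order of 0.40. The skeleton shows C2-C1 with a bond order of 1.46 and N4-C2 with a bond order of 1.24. C3-N6 has covered 44% of the way to its product bond order, and C3-C1 has covered 60% of the way to its product bond order. The two forming and breaking bonds have made 52% of their change in bond order on average, and the calculation assigns a synchronicity of 0.85 at the transition state. As for the look of the saddle point, the blind forecast that the transition state would be central holds: this is a central transition state.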